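`O=c1o[cH:9][cH:2][cH:4][cH:8]1.CO[CH:3]=[CH2:1]>>CO[C@H:3]1[C@@H:8]2C(=O)O[C@@H:9]([CH:2]=[CH:4]2)[CH2:1]1`

`O=c1o[cH:9][cH:2][cH:4][cH:8]1.C1CC1[CH:3]=[CH2:1]>>O=C1O[C@@H:9]2[CH:2]=[CH:4][C@H:8]1[C@@H:3](C1CC1)[CH2:1]2`

As drawn, from left to right, either reaction is a Diels-Alder reaction of a 2-pyrone with an alkene.

Same in both: the pyrone, a six-membered ring made of the carbonyl carbon, the ring oxygen, C9, C2, C4 and C8, with C9 bonded to the ring oxygen and C8 to the carbonyl carbon. Its four carbons C9, C2, C4 and C8 make up the diene. Also the same: the alkene carbons C3 and C1, with C1 a methylene end. Two bonds form, C8-C3 and C9-C1, and no bond breaks outright. C3-C1 drops to a single bond, C2-C9 and C8-C4 drop to single bonds too, and C4-C2 rises to a double bond.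

The one change sits on the alkene. The methoxy member carries a methoxy group on C3, attached through its oxygen; the cyclopropyl member carries a cyclopropyl ring there, attached through one ring carbon. Either way the group stands directly on a reacting atom, C3, which gains the bond to C8. The products are bridged bicyclic lactones with C8 and C9 as bridgeheads, linked by three two-atom bridges: the lactone's carbonyl carbon and oxygen, C4 and C2 with their double bond, and C3 and C1.

The numbers compared are barriers at B3LYP-D3(BJ)/def2-SVP in the gas phase; the geometries come from B3LYP-D3(BJ)/def2-SVP for both kinds of energy, the harmonic frequencies from the same level; two barriers that lie 1.0 kcal/mol or less apart count as too close to call; both members' barriers are counted from the separated molecules; for the free energies every molecule counts as an ideal gas at 1 atm and 298.15 K; from two separated molecules a barrier in free energy also counts the free motion that is lost when the two move as one at the saddle point, which the electronic energy leaves out.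

The methoxy member comes to a barrier of 15.6 kcal/mol in electronic energy, the cyclopropyl member to one of 16.4 kcal/mol; with 0.8 kcal/mol between the two, the barriers are too close to call.

In free energy one finds a barrier of 29.3 kcal/mol for the methoxy member and of 31.0 kcal/mol for the cyclopropyl member: the two lie 1.7 kcal/mol apart, and the methoxy member has the lower barrier.

The barriers move by +13.7 kcal/mol for the methoxy member and by +14.6 kcal/mol for the cyclopropyl member between electronic energy and free energy; the cyclopropyl member's barrier less the methoxy member's makes a gap of +0.8 kcal/mol before the change and of +1.7 kcal/mol after, a move of 0.9 kcal/mol.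

Among 168 counted pairs that 123 reactions of the class form, barriers move by 14.9 kcal/mol in the median, gaps by 0.4 kcal/mol, each taken without its sign; in eight of ten pairs the gap moves by 0.7 kcal/mol at most; of the 120 pairs whose gap is called in electronic energy, the order in free energy is the same in 109, the reverse in 1 and too close to call in 10; the class's count takes in this pair too.

Turning to a further pair of the class, the gap in electronic energy carries over to free energy as it is, within 0.7 kcal/mol in eight cases of ten; a barrier by itself moves by 14.9 kcal/mol in the median, at least twice as far as a gap (0.4 kcal/mol); how true the harmonic treatment is lies outside these numbers.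

Here the gap moves by 0.9 kcal/mol, which is beyond the allowance of 0.7 kcal/mol; and an order that cannot be called in electronic energy is called in free energy: the lower barrier is the methoxy member's.

How often such an estimate holds was counted on some computed cases of the class; for further cases it may hold less often.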